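Faced with `c1c(ccc(C(F)(F)F)c1)-c1c(C)cccc1C(=O)Nc1cc2c(C[C@H]([N:1](CCC[CH2:9][Br:3])Cc3cccs3)C2)cc1>>c1c2C[C@H](Cc2ccc1NC(c1c(c(ccc1)C)-c1ccc(cc1)C(F)(F)F)=O)[N+:1]1(Cc2sccc2)CCC[CH2:9]1.[Br-:3]`, the forecaster thought first of charge. The step is a displacement of bromide by an amine of the same chain, which closes a ring. The forecaster reasoned that a neutral molecule would turn here into a cation and a bromide anion. It reasoned that in the gas phase only the attraction within the ion pair and the polarisability of the large molecule would stabilise that separation of charge. The forecaster expected a late transition state with strongly ionic character. It expected the carbon-bromine bond to be stretched there and the new nitrogen-carbon bond to be short.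

Several features should bear on the height of the barrier. The forecaster assumed that the tether would force a bent arrangement of nitrogen, carbon and bromine at some cost in energy. It judged that the branched indane carbon and the thienylmethyl group on N1 would also count against the attack. Against this, it reasoned that a tertiary alkyl amine would be a good nucleophile and that bromide would be a good leaving group. It argued as well that the thiophene and aromatic parts would help to stabilise the developing charges. The forecaster expected the barrier to lie under that of a simple intermolecular case in the gas phase, since no association would be required.

A neural network potential named OrbMol v2 supplied geometries and energies. Throughout, counting starts at the reactant-side minimum, in gas-phase electronic energy. How large is the barrier? The ring closure has a 25.6 kcal/mol barrier. The blind forecast of 22.0 kcal/mol for the barrier ended up 3.6 kcal/mol too low. The overall step has a reaction energy of -0.6 kcal/mol, from one end of the path to the other, the products staying together as an ion pair. The barrier is that of one starting conformer.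

For the bonds, GFN2-xTB supplied the Wiberg bond orders. Take the bond to bromide. The computation yields C9-Br3 measuring 1.96 Å at the start of the path, beside C9-Br3 of length 2.52 Å at the saddle. The forecast of 2.55 Å for C9-Br3 was 0.03 Å too long. That same structure carries C9-Br3 with a bond order of 0.53.

The bond to nitrogen is the new one. The optimised structures show N1-C9 of length 1.53 Å at the end of the path, and N1-C9 with a bond order of 0.34 in the transition structure. The same bond has N1-C9 at 2.02 Å in the transition state. The forecast of 2.03 Å for N1-C9 turned out 0.01 Å too long. The potential was trained to match ωB97M-V in def2-TZVPD.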